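Start with the two molecules as drawn. In `c1ccc([CH:7]=[N+:4]=[N-:6])cc1` the carbon C7 carries a phenyl ring and one hydrogen, and it is joined through the central nitrogen N4 to the terminal nitrogen N6. N4 bears the formal positive charge and N6 the formal negative one. In `C[C:1]1=[CH:5]C(=O)OC1=O` the double bond C1-C5 is part of a five-membered anhydride ring. C1 carries a methyl group and one carbonyl carbon of that ring, while C5 carries a hydrogen and the other carbonyl carbon.

The product `C[C@:1]12C(=O)OC(=O)[C@H:5]1[N:6]=[N:4][C@H:7]2c1ccccc1` tells which bonds must be made. C7-C1 forms and N6-C5 forms, so a second five-membered ring is fused onto the anhydride along C1-C5. C1-C5 drops to a single bond. C7-N4 drops to a single bond as well, and the drawn double bond of the new ring lies between the two nitrogen atoms. The reacting atoms C7, N4, N6, C5 and C1 close a ring of five atoms at the transition state.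

Three things are open. How high is the barrier? Where on the path does the transition state lie? Do the bond changes come in one stage or in several?

Two conventions are needed for what comes next. For the energies, what follows is electronic energy at B3LYP-D3(BJ)/def2-SVP in the gas phase wherever nothing else is named, with each barrier counted from the complex of the two partners. For the bonds, the bond orders are of Wiberg's kind, in the IAO basis.

Begin near the reactant end and look at the two gaps that have to close, from the phenyl-bearing carbon to the methyl-bearing carbon and from the terminal nitrogen to the carbon with the hydrogen. In the calculation, 24% into the stretch of the path in which the bonds change, the electronic energy at B3LYP-D3(BJ)/def2-SVP in the gas phase stands at 10.4 kcal/mol above the complex of the two partners; C7-C1 is 2.50 Å long (bond order 0.13), N6-C5 is 2.45 Å long (0.12).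

The next thing to look for is the top of the profile. The computed path has a barrier of 15.7 kcal/mol in electronic energy above the complex of the two partners at B3LYP-D3(BJ)/def2-SVP in the gas phase. On the same geometries the second method returns a barrier of 17.5 kcal/mol in electronic energy above the complex of the two partners at ωB97M-V/def2-TZVP//B3LYP-D3(BJ)/def2-SVP in the gas phase.

Where does this top stand? According to the calculation, the transition state comes at 50% of the stretch of the path in which the bonds change. As to its character, judged by how far the bond changes have come, the transition state is early.

How are the bond changes spread over the path? Here along the path the bonds change in one stage. Each new bond has its own midpoint: C7-C1 reaches half of its change at 55% of the stretch of the path in which the bonds change, and N6-C5 reaches half of its change at 60% of that stretch.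

What remains is the product end. There the same two contacts are the thing to inspect, now as ring bonds of the bicyclic skeleton, along with the energy relative to the starting complex. At the far end of the computed path, 97% into the stretch of the path in which the bonds change, the electronic energy at B3LYP-D3(BJ)/def2-SVP in the gas phase stands at 7.5 kcal/mol below the complex of the two partners; C7-C1 is 1.64 Å long (bond order 0.88), N6-C5 is 1.63 Å long (0.87).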